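Which bonds have to be made and broken in `c1ccc(CC[C@@:5]2([Cl:2])[N:1]=[N:3]2)cc1>>c1ccc(CC[C:5][Cl:2])cc1.[N:1]#[N:3]`, and how high is the barrier of this step?

Two bonds have to break, C5-N1 and C5-N3; no new bond forms between atoms that were apart, and what is made is the third link between N1 and N3, as N1-N3 rises to a triple bond. The step drawn here, read from left to right, is a loss of dinitrogen from a diazirine to a carbene.

Take the reactant on the left. Its ring has three atoms, C5, N1 and N3, with N1 and N3 joined to each other by a double bond and each joined to C5 by a single bond. The two nitrogens carry nothing beyond these ring bonds, and the reactant as drawn has no formal charges. C5 is the one ring atom with substituents. It carries the chlorine Cl2 and a chain of two methylene groups, and that chain ends at a phenyl ring. That gives C5 four bonds in the reactant: two to nitrogen, one to Cl2 and one to the neighbouring methylene carbon. The phenyl ring and the two methylene groups carry no labels and stand unchanged on both sides of the arrow. Cl2 stays on C5, drawn with a single bond on each side.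

On the right stand two separate molecules. One is dinitrogen, `N#N`, bound to nothing else. The other is the carbene `[Cl:2][C:5]CCc1ccccc1`, in which the ring is gone and C5 bears Cl2 and the chain, with two bonds where it had four.

Gas phase, electronic energies, barriers from the reactant at its lowest located minimum; the geometries come from B3LYP-D3(BJ)/def2-SVP. The barrier of this step: 35.6 kcal/mol at B3LYP-D3(BJ)/def2-SVP; 30.4 kcal/mol at B3LYP-D3(BJ)/def2-TZVP; the move, -5.2 kcal/mol. In its class, 56 steps computed alike, the same change comes to -4.4 kcal/mol in the median and to between -5.3 kcal/mol and -3.3 kcal/mol in eight of ten: this step lies inside that span. In eight of ten or more of these steps the class's median, added to the barrier at B3LYP-D3(BJ)/def2-SVP, gave the barrier at B3LYP-D3(BJ)/def2-TZVP to within 1.1 kcal/mol: on a next step of the class computed alike allow for that much. On this step itself 35.6 kcal/mol with the median added gives 31.2 kcal/mol, 0.8 kcal/mol from the 30.4 kcal/mol at B3LYP-D3(BJ)/def2-TZVP: within that allowance; taken as it is, the barrier at B3LYP-D3(BJ)/def2-SVP misses that at B3LYP-D3(BJ)/def2-TZVP by 5.2 kcal/mol; this step is one of the 56 steps counted.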